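The groups on and next to the reacting atoms can be read straight off the drawing: `CO/[CH:8]=[CH:9]/[CH:7]=[CH2:5].O=C1C=CC(=O)[CH:4]=[C:3]1Br>>CO[C@H:8]1[CH:9]=[CH:7][CH2:5][C@:3]2(Br)C(=O)C=CC(=O)[C@H:4]12`.

As drawn, from left to right, this step is a Diels-Alder reaction.

The open-chain partner, `[CH2:5]=[CH:7]/[CH:9]=[CH:8]/OC`, is a chain of four carbons in the order C8, C9, C7, C5. A methoxy group and one hydrogen sit on C8 at one end, and C5 at the other end is a methylene end with two hydrogens. C9-C8 and C5-C7 are drawn double, and C7-C9 is drawn single. The ring partner, `O=C1C=CC(=O)[C:3](Br)=[CH:4]1`, is a ring of six carbons with two carbonyl groups across the ring from each other. Its reacting double bond is C3-C4. C3 carries the bromine, C4 carries a hydrogen, and each of these two atoms stands next to a carbonyl carbon.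

C5-C3 forms between the methylene end and the bromine-bearing carbon. C8-C4 forms between the methoxy-bearing carbon and the hydrogen-bearing one. C3-C4 drops to a single bond. C9-C8 drops to a single bond, C5-C7 drops to a single bond, and C7-C9 rises to a double bond. At the saddle point the reacting atoms form a ring of six atoms, in the exo arrangement.

New in the product, `CO[C@H:8]1[CH:9]=[CH:7][CH2:5][C@:3]2(Br)C(=O)C=CC(=O)[C@H:4]12`, is a six-membered carbocycle fused to the quinone ring along C3-C4. C3 now bears the bromine and three carbons, C4 one hydrogen and three carbons, C8 the methoxy group, one hydrogen and two carbons, and C5 two hydrogens and two carbons.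

B3LYP-D3(BJ)/def2-SVP, gas phase, for energies, geometries and harmonic frequencies alike; in this class two molecules meet at the saddle point, and both barriers count from the separated molecules.

The energy that vibrations keep at absolute zero, the zero-point energy, differs between starting point and saddle point: that difference is added to the electronic barrier.

A correction of +1.3 kcal/mol leads from this step's barrier of 9.6 kcal/mol in electronic energy to 10.9 kcal/mol with zero-point energy.

+1.7 kcal/mol is the median correction over 3,922 of the class's steps, and +1.3 kcal/mol to +2.1 kcal/mol holds four in five of them; the step told here lies at the lower end of that range.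

An estimate for a further step of the class: its electronic barrier and 1.7 kcal/mol on top, give or take 0.4 kcal/mol; at least four counted steps in five bear that out.

Tried on this step: 9.6 kcal/mol and 1.7 kcal/mol add up to 11.3 kcal/mol; the calculation gives 10.9 kcal/mol: 0.4 kcal/mol off, inside the margin.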